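`c1cc([CH:8]=[CH2:6])cs1.CC(C)[C:1](=[O:7])[O:2][OH:3]>>c1cc([C@H:8]2[CH2:6][O:3]2)cs1.CC(C)[C:1]([OH:7])=[O:2]`

`c1cc([CH:8]=[CH2:6])cs1.Fc1c(F)c(F)c([C:1](=[O:7])[O:2][OH:3])c(F)c1F>>c1cc([C@@H:8]2[CH2:6][O:3]2)cs1.Fc1c(F)c(F)c([C:1]([OH:7])=[O:2])c(F)c1F`

The two reactions drawn here belong to one class: read from left to right, each is an epoxidation of an alkene by a peracid (the Prilezhaev reaction).

The isopropyl member and the pentafluorophenyl member share one alkene and one reacting core. The alkene is a thiophene ring carrying a vinyl group: C8 is the vinyl carbon bonded to the ring, and C6 is the terminal methylene carbon. In each peracid, C1 is the carbonyl carbon, double-bonded to O7 and single-bonded to O2; O2 is bonded to O3, and O3 bears H3.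

The bond changes as drawn are the same in both members. O3 forms new bonds to C6 and to C8, the O3-O2 bond breaks, the O3-H3 bond breaks, and a new H3-O7 bond forms. In the same step C6-C8 drops to a single bond, C1-O7 drops to a single bond, and O2-C1 rises to a double bond.

The one group that is changed stands on C1. In the isopropyl member it is a carbon bearing two methyl groups; in the pentafluorophenyl member it is a benzene ring with fluorine on each of its five remaining ring carbons. C1 itself keeps all its neighbours, and O2 and O7, both of which gain or lose a bond, are bonded to it, which places the group one atom removed from them.

The alkene becomes an epoxide, a three-membered ring of two carbons and one oxygen, with the thiophene ring as its substituent. The peracid becomes the carboxylic acid that carries the same group.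

Both kinds of energy are asked on one set of geometries, optimised at B3LYP-D3(BJ)/def2-SVP, with the harmonic frequencies from there; both members' barriers are counted from the separated molecules; all barriers here come from one level, B3LYP-D3(BJ)/def2-SVP, in the gas phase; which barrier is the lower is said only for gaps over 1.0 kcal/mol; for the free energies every molecule counts as an ideal gas at 1 atm and 298.15 K; the free energy, unlike the electronic energy, counts that two separate molecules give up free motion to reach one saddle point.

For the isopropyl member the barrier in electronic energy is 12.7 kcal/mol, for the pentafluorophenyl member it is 8.6 kcal/mol; the pentafluorophenyl member's is the lower by 4.1 kcal/mol.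

In free energy the calculation gives 23.1 kcal/mol for the isopropyl member and 18.9 kcal/mol for the pentafluorophenyl member; between the two lies a gap of 4.2 kcal/mol, the pentafluorophenyl member being the lower.

Going from electronic energy to free energy, the barrier of the isopropyl member moves by +10.4 kcal/mol, that of the pentafluorophenyl member by +10.3 kcal/mol; the gap, the pentafluorophenyl member's barrier less the isopropyl member's, goes from -4.1 kcal/mol to -4.2 kcal/mol: a move of 0.1 kcal/mol.

For the 551 pairs counted in this class, which 404 reactions make up, 10.9 kcal/mol is the median size of a barrier's move and 0.3 kcal/mol that of a gap's; eight of ten gaps move by 0.8 kcal/mol or less; counted over the 390 pairs whose gap is called in electronic energy: the same order in free energy in 361, the other order in none, too close to call in 29; this pair is one of those counted.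

If a further pair of this class is in question, what the gap is in electronic energy serves as the estimate in free energy, and 0.8 kcal/mol is what eight of ten keep within; a barrier by itself moves by 10.9 kcal/mol in the median, at least twice as far as a gap (0.3 kcal/mol); how true the harmonic treatment is lies outside these numbers.

This pair's own move of the gap, 0.1 kcal/mol, lies within the 0.8 kcal/mol of eight in ten; and the order stands: the lower barrier is the pentafluorophenyl member's in electronic energy and in free energy.

How often such an estimate holds was counted on some computed cases of the class; for further cases it may hold less often.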